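Look at what sits on the reacting atoms in the drawing: `CC(C)(C)OC(=O)[C:6]#[C:5][CH2:8][O:9][CH:4]=[CH2:3]>>CC(C)(C)OC(=O)[C:6]([CH2:3][CH:4]=[O:9])=[C:5]=[CH2:8]`. As drawn, from left to right, this step is a propargyl Claisen-type [3,3]-sigmatropic rearrangement to an allene.

The starting material `[CH2:3]=[CH:4][O:9][CH2:8][C:5]#[C:6]C(=O)OC(C)(C)C` is a short open chain with a tert-butyl ester at one end and a vinyl ether at the other. The ester group hangs on C6, one of the two alkyne carbons, through its carbonyl carbon. The other alkyne carbon, C5, carries the methylene C8. C8 is bonded to the ether oxygen O9, and O9 is bonded to the vinyl group: C4, which bears one hydrogen, joined by a double bond to C3, which bears two. Apart from hydrogen, the ester group is the one substituent on this stretch of atoms. Read along the chain, the reacting atoms are C3, C4, O9, C8, C5 and C6, and at the saddle point they form a ring of six atoms.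

The two ends of that chain are the atoms that link up: C3-C6 forms as a new carbon-carbon bond. In the middle of the chain, O9-C8 breaks. The oxygen stays on C4: C4-O9 rises to a double bond and C3-C4 drops to a single bond. On the alkyne side, C8-C5 rises to a double bond and C5-C6 drops to a double bond. The product `[CH2:8]=[C:5]=[C:6]([CH2:3][CH:4]=[O:9])C(=O)OC(C)(C)C` has an aldehyde at C4, linked through the methylene C3 to C6, and an allene with C5 in the middle and C8 as its terminal methylene; C6 still bears the ester group.

Counted from the reactant at its lowest located minimum: electronic energies, gas phase, geometries from B3LYP-D3(BJ)/def2-SVP throughout. Between B3LYP/def2-SVP and B3LYP-D3(BJ)/def2-SVP this step's barrier moves by -2.8 kcal/mol: from 29.7 kcal/mol to 26.9 kcal/mol. That move has a median of -2.3 kcal/mol in its class (112 steps computed alike) and runs from -3.9 kcal/mol to -1.1 kcal/mol in eight of ten: this step lies inside that span. Add the class's median to a barrier at B3LYP/def2-SVP: in eight of ten or more of these steps the sum lay within 1.6 kcal/mol of the barrier at B3LYP-D3(BJ)/def2-SVP; on a next step of the class allow for as much. On this step itself 29.7 kcal/mol with the median added gives 27.4 kcal/mol, 0.5 kcal/mol from the 26.9 kcal/mol at B3LYP-D3(BJ)/def2-SVP: within that allowance.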